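How does this step run, and how high is its barrier: `CC[N+:9](=[CH2:5])[O-:4].C/[CH:8]=[N:2]/C>>CC[N:9]1[CH2:5][N:2](C)[C@H:8](C)[O:4]1`?

Let us begin with the groups on the reacting atoms. Partner A is `[CH2:5]=[N+:9]([O-:4])CC`, which bears O4, C5 and N9, and partner B is `C/[CH:8]=[N:2]/C`, which bears N2 and C8. In partner A, N9 carries an ethyl group and a formal positive charge, O4 carries a formal negative charge, and C5 is a methylene end doubly bonded to N9. In partner B, C8 carries a methyl group and one hydrogen, N2 carries a methyl group, and a double bond joins the two.

As drawn, from left to right, this step is a 1,3-dipolar cycloaddition of a nitrone to an imine.

Two bonds form, C5-N2 and O4-C8, and a five-membered ring closes in the product. C5-N9 drops to a single bond, and N2-C8 drops to a single bond. That leaves the open questions. How long are the new contacts at the transition state, how far has each bond come, and what does the journey cost?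

At the transition state the reacting atoms form a ring of five atoms, in the exo arrangement. The optimised structure has lengths of 1.95 Å for C5-N2 and 2.14 Å for O4-C8 at the transition state. At the other end of the path stand a C5-N2 distance of 1.47 Å at the product end of the path and an O4-C8 distance of 1.44 Å.

Now for the bonds themselves: by bond order is meant the Wiberg bond order in the IAO basis, at B3LYP-D3(BJ)/def2-SVP. The forming bonds show a bond order of 0.45 for C5-N2 at the transition state and a bond order of 0.32 for O4-C8. The three bonds of the old framework show a bond order of 1.36 for C5-N9, a bond order of 1.15 for N9-O4 and a bond order of 1.54 for N2-C8.

Where on the path does that place the saddle point? The two forming bonds have made 39% of their change in bond order on average. This is an early transition state, and the path has a single stage.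

Next come the energies, and the level is ωB97M-V/def2-TZVP//B3LYP-D3(BJ)/def2-SVP in the gas phase and the energies are given in electronic energy, unless something else is named; a barrier is counted from the complex of the two partners. What does it cost to bend each partner into shape? The electronic distortion energy of partner B at B3LYP-D3(BJ)/def2-SVP in the gas phase, 5.9 kcal/mol, is smaller than that of partner A, 16.2 kcal/mol. Against that cost stands an electronic interaction energy of -15.8 kcal/mol between the two distorted partners at the transition state at B3LYP-D3(BJ)/def2-SVP in the gas phase.

How high is the climb, then? The calculation arrives at a barrier in electronic energy above the complex of the two partners at ωB97M-V/def2-TZVP//B3LYP-D3(BJ)/def2-SVP in the gas phase that comes to 16.0 kcal/mol. And where does the step end? It closes with a reaction energy of -19.4 kcal/mol in electronic energy between the minima at the two ends of the path at ωB97M-V/def2-TZVP//B3LYP-D3(BJ)/def2-SVP in the gas phase.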